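The question is what this step does to its atoms, and what the calculation says of the step and of a further one of its class.

In `CC(C)(C)[C:3]1=[CH:8][CH2:4][S:2](=O)(=O)[CH2:9]1>>CC(C)(C)[C:3]([CH:8]=[CH2:4])=[CH2:9].O=[S:2]=O`, a tert-butyl group sits on C3, one hydrogen on C8, two hydrogens each on C4 and C9, and two oxygens on S2. As drawn, from left to right, this step is a cheletropic loss of sulfur dioxide from a 3-sulfolene to a diene.

The reactant is a single molecule with a five-membered ring of four carbons and one sulfur. Within that ring, S2 is bonded to C4 and to C9, C8 joins C4, C3 joins C9, and C3 and C8 share the double bond. The product side holds two separate molecules. One is `[CH2:4]=[CH:8][C:3](=[CH2:9])C(C)(C)C`, an open chain of four carbons in the sequence C9, C3, C8, C4, with a methylene end at C9 and another at C4. The other is `O=[S:2]=O`, which is S2 with its two oxygens and with no bond to carbon. Two bonds break: C4-S2 and C9-S2. No new link appears between atoms that were apart on the reactant side. C4-C8 rises to a double bond, C3-C9 rises to a double bond, and C8-C3 drops to a single bond.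

Electronic energies in the gas phase are used throughout; by reaction energy is meant the difference between the separate, relaxed molecules of the two sides; both levels are run on one set of geometries, from B3LYP-D3(BJ)/def2-SVP. This step's reaction energy reads 12.7 kcal/mol at B3LYP-D3(BJ)/def2-SVP and 18.0 kcal/mol at B3LYP-D3(BJ)/def2-TZVP: the reaction energy shifts by +5.3 kcal/mol. In this class, with 493 steps counted, the median shift is +4.1 kcal/mol, with eight of ten between +2.3 kcal/mol and +5.6 kcal/mol; this step, one of those counted, lies inside that span. For a further step of this class, its reaction energy at B3LYP-D3(BJ)/def2-SVP plus 4.1 kcal/mol stands for the one at B3LYP-D3(BJ)/def2-TZVP, give or take 1.8 kcal/mol, that span's farthest reach from its median; that margin is on the change of level alone. This step by the rule: 12.7 kcal/mol plus 4.1 kcal/mol comes to 16.8 kcal/mol; at B3LYP-D3(BJ)/def2-TZVP the calculation gives 18.0 kcal/mol, a gap of 1.2 kcal/mol, inside the margin.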